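Start at the reactant end of the path, where every bond still stands as drawn on the left of this scheme: `O=c1o[cH:9][cH:4][cH:8][cH:1]1.c1ccc([CH:2]=[CH2:7])nc1>>O=C1O[C@H:9]2[CH:4]=[CH:8][C@@H:1]1[CH2:7][C@H:2]2c1ccccn1`.

As drawn, from left to right, this step is a Diels-Alder reaction of a 2-pyrone with an alkene.

On the left of the arrow you have the pyrone, a ring of six atoms: five carbons and one oxygen, with a carbonyl group on the carbon next to that oxygen. Follow the ring round from the oxygen and you meet C9, C4, C8 and C1, and C1 is bonded back to the carbonyl carbon. The second partner is the alkene, a vinyl group on a pyridine ring. C2 is the vinyl carbon that bears the pyridine ring, attached at the ring carbon next to the nitrogen, and C7 is the methylene end.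

Now read the right side of the arrow. C1-C7 forms, and C9-C2 forms. So C7 is bonded to C1, the ring carbon next to the carbonyl carbon, and C2 is bonded to C9, the ring carbon next to the oxygen. C7-C2 drops to a single bond. In the pyrone ring, C1-C8 and C4-C9 each drop to a single bond, and C8-C4 rises to a double bond. The carbonyl carbon and the ring oxygen stay bonded to each other and now form a bridge between C1 and C9, and the pyridine ring stays on C2.

The drawing takes you this far. The rest comes from the calculation, and two conventions go with it. Note that energies are given in electronic energy at B3LYP-D3(BJ)/def2-SVP in the gas phase, unless something else is named, and a barrier is counted from the complex of the two partners. Note too that the bond orders are of Wiberg's kind, in the IAO basis.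

The path runs in one stage. Where does the transition state lie? The transition state comes at 49% of the stretch of the path in which the bonds change.

Keep your eye on C1 and C7, and on C9 and C2, at the top of the climb. 49% into the stretch of the path in which the bonds change, the electronic energy at B3LYP-D3(BJ)/def2-SVP in the gas phase stands at 21.9 kcal/mol above the complex of the two partners; C1-C7 is 2.14 Å long (bond order 0.43), C9-C2 is 2.23 Å long (0.36).

How high is that top? The calculation gives a 21.9 kcal/mol barrier in electronic energy above the complex of the two partners at B3LYP-D3(BJ)/def2-SVP in the gas phase. Beside it stands a 24.5 kcal/mol barrier in electronic energy above the complex of the two partners at ωB97M-V/def2-TZVP//B3LYP-D3(BJ)/def2-SVP in the gas phase.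

How far have the bond changes come at that point? Judged by how far the bond changes have come at the transition state, 41% on average (under 40% early, over 60% late), the transition state is central; the per cent of the stretch says where it lies on the way, which is another measure.

Now walk on along the path and stay with C1-C7 and C9-C2. 97% into the stretch of the path in which the bonds change, the electronic energy at B3LYP-D3(BJ)/def2-SVP in the gas phase stands at 8.0 kcal/mol below the complex of the two partners; C1-C7 is 1.67 Å long (bond order 0.91), C9-C2 is 1.72 Å long (0.87).

The point at 97% of that stretch is not the path's end: its energy stands 8.2 kcal/mol above the minimum at the product end of the path. The step comes with a -16.2 kcal/mol reaction energy in electronic energy between the minima at the two ends of the path at B3LYP-D3(BJ)/def2-SVP in the gas phase. On the same geometries the more reliable ωB97M-V/def2-TZVP gives this step a reaction energy of -23.6 kcal/mol.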